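The forecaster saw the drawn structures, the list of bonds that change, the level of theory and the medium. It saw no energy, no length and no bond order from the calculation. The reactant `C[C@H]1N[C@H]1C=O` is a three-membered ring of one nitrogen and two carbons, with a methyl group on one ring carbon and a formyl group on the other. The labelled reaction is `C[C@H]1[NH:1][C@H:4]1[CH:5]=[O:6]>>[O+:6]#[C-:5].C[C@H]1[NH2+:1][CH-:4]1`. The formyl carbon C5 is attached to the ring carbon C4, and C4 is bonded to the ring nitrogen N1. In the step, C4-C5 breaks, C5-H5 breaks and N1-H5 forms. The products as drawn are carbon monoxide, `[C-:5]#[O+:6]`, and a ring, `C[C@@H]1[CH-:4][NH2+:1]1`, that carries a formal positive charge on N1 and a formal negative charge on C4. The reacting atoms N1, H5, C5 and C4 form a ring of four atoms at the transition state.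

The forecaster reasoned that nothing in the reactant would stabilise the separated charges of the ring product in the gas phase. It therefore expected the products to lie well above the reactant. From that the forecaster inferred that the transition state should be late. The forecaster pictured a four-centre hydrogen transfer that would be geometrically cramped, with poor overlap expected between the departing hydrogen and the lone pair on nitrogen. The forecaster argued that cutting two strong bonds in such a geometry should be costly, and that the barrier should exceed those of ordinary pericyclic processes. For the geometry it expected C4-C5 to be largely broken at the saddle point. The forecaster thought that C5-H5 would be considerably stretched there.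

The geometry comes before the energy. The reactant end of the path has C4-C5 measuring 1.49 Å at the reactant end of the path and C5-H5 measuring 1.12 Å. At the saddle point the calculation gives lengths of 1.19 Å for N1-H5 and 1.82 Å for C4-C5 and 1.65 Å for C5-H5 at the transition state. The hydrogen ends with N1-H5 measuring 1.03 Å at the product end of the path. The saddle point has a single imaginary frequency of 923i cm-1. Concerning the motion along that mode, of the stretching of the three forming and breaking bonds in the imaginary mode, C5-H5 makes up 61%, and of the stretching of the three forming and breaking bonds in the imaginary mode, C4-C5 makes up 3%.

How far has each bond changed at this geometry? Here by bond order is meant the Wiberg bond order in the IAO basis, by charge the IAO charge, at B3LYP-D3(BJ)/def2-SVP. The calculation gives an N1-H5 bond order of 0.55 at the transition state and a C5-H5 bond order of 0.32. For the hydrogen transfer, C5-H5 has covered 68% of the way to its product bond order, and N1-H5 has covered 65% of the way to its product bond order. For the bond between formyl carbon and ring carbon, C4-C5 has covered 37% of the way to its product bond order. As a comparison of the two breaking bonds, the bond order of C5-H5 at the transition state, 0.32, is smaller than that of C4-C5, 0.70. Over all three bonds, on average the three forming and breaking bonds stand at 56% of their change in bond order at the transition state. As for the course of the reaction, the path runs in one stage, and along the path C5-H5 and N1-H5 change together.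

The charges speak to the build-up of polarity. The calculation gives -0.09 e on C4 at the reactant end of the path and -0.41 e on N1. At the saddle point it gives -0.18 e on C4 at the transition state and -0.28 e on N1.

The energies remain. As a convention, barriers are counted from the minimum at the reactant end of the path; unless something else is named they are given in electronic energy, in the gas phase, at ωB97M-V/def2-TZVP//B3LYP-D3(BJ)/def2-SVP. The calculation gives a reaction energy of 49.9 kcal/mol in electronic energy between the minima at the two ends of the path at ωB97M-V/def2-TZVP//B3LYP-D3(BJ)/def2-SVP in the gas phase. For the climb it gives a 62.8 kcal/mol barrier in electronic energy above the minimum at the reactant end of the path at ωB97M-V/def2-TZVP//B3LYP-D3(BJ)/def2-SVP in the gas phase.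

The guesses can now be taken one by one. On the barrier, the blind forecast of 75.0 kcal/mol for the barrier in electronic energy above the minimum at the reactant end of the path at ωB97M-V/def2-TZVP//B3LYP-D3(BJ)/def2-SVP in the gas phase came out 12.2 kcal/mol too high. On the bond between C4 and C5, the blind forecast of 2.05 Å for C4-C5 at the transition state came out 0.23 Å too long. On the bond from the formyl carbon to its hydrogen, the forecast of 1.40 Å for C5-H5 came out 0.25 Å too short. On the position of the saddle point, the blind forecast that the transition state would be late does not hold: the saddle point is central.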